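`CCOC(=O)[CH2:8][C:2](C)(C)[S@:1](C)=[O:5]`

The bonds to be made and broken are H8-O5, H8-C8 and C2-S1, in `CCOC(=O)[CH2:8][C:2](C)(C)[S@:1](C)=[O:5]>>CCOC(=O)[CH:8]=[C:2](C)C.C[S:1][OH:5]`. As drawn, from left to right, this step is a sulfoxide syn elimination. The reactant `CCOC(=O)[CH2:8][C:2](C)(C)[S@:1](C)=[O:5]` is an ethyl ester whose carbonyl carbon is attached to C8. C8 is a methylene carbon that carries H8 and another hydrogen, and its remaining neighbour is C2. C2 is a quaternary carbon: besides C8 it bears two methyl groups and S1. S1 is the sulfoxide sulfur, a stereocentre as drawn, bonded to C2, to a methyl group and to O5. H8 and O5 thus stand on neighbouring arms of the same molecule, with C8 and S1 joined through C2. In the step, H8-C8 breaks, C2-S1 breaks and the new H8-O5 bond forms. C8-C2 rises to a double bond, and S1-O5 drops to a single bond. Two molecules stand on the product side. In the ester `CCOC(=O)[CH:8]=[C:2](C)C`, C8 bears the ester group and one hydrogen, and C2 bears two methyl groups. In `C[S:1][OH:5]`, S1 bears a methyl group and O5, and O5 now bears the former H8. On geometries from B3LYP-D3(BJ)/def2-SVP throughout: electronic energies in the gas phase, with barriers from the reactant at its lowest located minimum. From B3LYP-D3(BJ)/def2-SVP to B3LYP-D3(BJ)/def2-TZVP this step's barrier goes from 16.3 kcal/mol to 21.7 kcal/mol: by +5.4 kcal/mol. The moves of 121 steps computed alike in its class have the median +6.1 kcal/mol; the middle eight tenths reach from +5.0 kcal/mol to +7.2 kcal/mol: this step lies inside that span. The B3LYP-D3(BJ)/def2-TZVP barrier of a next step computed alike is estimated from its B3LYP-D3(BJ)/def2-SVP barrier by adding the class's median, and 1.1 kcal/mol is the allowance: no fewer than eight of ten counted steps lay within the allowance. Taken as it is, this step's barrier at B3LYP-D3(BJ)/def2-SVP misses the one at B3LYP-D3(BJ)/def2-TZVP by 5.4 kcal/mol; with the median added it reads 22.4 kcal/mol and misses by 0.7 kcal/mol: within the allowance. The 121 steps counted do not include this step.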